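Two bonds have to change between the labelled atoms of `FC(F)(F)c1ccc[c:3]([N+:4]#[C-:8])c1>>FC(F)(F)c1ccc[c:3]([C:8]#[N:4])c1`: C3-C8 forms and C3-N4 breaks. The step drawn here, read from left to right, is a rearrangement of an isocyanide to a nitrile.

What are you looking at on the left? You see a benzene ring with two substituents and four ring hydrogens. One substituent is a trifluoromethyl group, three fluorines on a single carbon. The other stands on ring atom C3 and is a chain of two atoms: N4 is attached to the ring, and C8 is the outer atom. Where do the two substituents stand on the ring? One ring carbon, bearing a hydrogen, lies between C3 and the ring carbon with the trifluoromethyl group, which puts them meta to each other.

What do the formal charges tell you? N4 is drawn with a positive charge and C8 with a negative one, and a triple bond joins these two atoms. That gives you three reacting atoms: C3, bonded to its two ring neighbours and to N4; N4, bonded to C3 and C8; and C8, bonded to N4 alone, with no hydrogen on it.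

What is new on the right? C3 now bears C8 in place of N4, and N4 stands at the outer end, bonded to C8 alone. These two atoms form a cyano group, still joined by a triple bond, and neither carries a formal charge.

Which parts are untouched? Every ring bond, every ring hydrogen and the whole trifluoromethyl group are drawn unchanged on both sides. Reactant and product are isomers: each has eight carbons, four hydrogens, three fluorines and one nitrogen.

Counted from the reactant at its lowest located minimum; in this class one molecule passes through the saddle point; all at B3LYP-D3(BJ)/def2-SVP, geometries and harmonic frequencies too, as an ideal gas at 298.15 K and 1 atm. Added here are the changes in zero-point energy and thermal enthalpy and the entropy term, which is minus the temperature times the change in entropy. In electronic energy 42.3 kcal/mol, in free energy 41.1 kcal/mol: this reaction's correction comes to -1.2 kcal/mol. In the 192 reactions counted for this class the median correction is -1.5 kcal/mol, four in five from -1.9 kcal/mol to -1.3 kcal/mol; here it lies over that range. Taking 1.5 kcal/mol off the electronic barrier of each of these reactions gave the one in free energy to within 0.4 kcal/mol in at least four cases in five: the margin to keep. Here: 40.8 kcal/mol with the median correction, 41.1 kcal/mol by the calculation: 0.3 kcal/mol apart, inside the margin; the margin is the longer of that range's two sides from the median, so a reaction beyond the end nearer the median can still lie inside it.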